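Read the groups on the reacting atoms off the drawing, `[CH:5]#[N+:3][O-:4].COC[C:1](C(=O)OC)=[O:8]>>COC[C@:1]1(C(=O)OC)[O:4][N:3]=[CH:5][O:8]1`. C1 carries a methoxymethyl group and an ester group, and its double bond runs to O8. The ester group has a carbonyl group of its own, bonded directly to C1, and the drawn change leaves that carbonyl group untouched. On the other side of the plus sign, only a hydrogen sits on C5, which has a triple bond to N3. N3 bears a positive formal charge and is joined to O4, which bears a negative formal charge.

As drawn, from left to right, this step is a 1,3-dipolar cycloaddition of a nitrile oxide to a carbonyl group.

Partner A is `[CH:5]#[N+:3][O-:4]`, which bears N3, O4 and C5, and partner B is `COC[C:1](=[O:8])C(=O)OC`, which bears C1 and O8. The product is `COC[C@@:1]1(C(=O)OC)[O:8][CH:5]=[N:3][O:4]1`, and its ring has five atoms: C1, O4, N3, C5 and O8. Two bonds form, C5-O8 and O4-C1. O8-C1 drops to a single bond, and C5-N3 is drawn triple on the left of the arrow and double on the right.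

How far apart are the atoms of the new bonds at the saddle point? There the reacting atoms form a ring of five atoms, and the optimised structure has 1.95 Å for C5-O8 and 2.17 Å for O4-C1 at the transition state. The path then ends with a C5-O8 distance of 1.35 Å at the product end of the path and an O4-C1 distance of 1.43 Å.

The bond orders are of Wiberg's kind, in the IAO basis and the charges are IAO charges, at B3LYP-D3(BJ)/def2-SVP. Which of the two new bonds has come further? The saddle point has a bond order of 0.33 for C5-O8 at the transition state and a bond order of 0.26 for O4-C1. In terms of progress, C5-O8 stands at 30% of its change in bond order, and O4-C1 stands at 27% of its change in bond order. At the transition state, C5-O8 and O4-C1 are about equally far along.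

And C5-N3, O8-C1 and N3-O4? The same structure has a bond order of 2.20 for C5-N3 at the transition state, a bond order of 1.56 for O8-C1 and a bond order of 1.34 for N3-O4.

Where does this point lie between the two ends of the path, and how many stages does the path have? The two forming bonds have made 29% of their change in bond order on average. The saddle point is early, and the path has a single stage.

Which partner gives electrons on the way to this point? Partner A has given up 0.09 e of charge at the transition state, and partner B has taken up 0.09 e of charge at the transition state. On the atom that carries the hydrogen, the calculation has a charge of -0.14 e on C5 at the reactant end of the path and a charge of 0.02 e on C5 at the transition state. Among the frontier orbitals, the gap from the HOMO of partner B to the LUMO of partner A at B3LYP-D3(BJ)/def2-SVP, 7.3 eV, is larger than the gap from the HOMO of partner A to the LUMO of partner B at B3LYP-D3(BJ)/def2-SVP, 6.1 eV.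

How high is the climb to this point? Energies are given in free energy (low modes after Grimme, 1 M) at ωB97M-V/def2-TZVP//B3LYP-D3(BJ)/def2-SVP in the gas phase and a barrier is counted from the complex of the two partners, unless something else is named. The calculation gives a barrier of 19.2 kcal/mol at ωB97M-V/def2-TZVP//B3LYP-D3(BJ)/def2-SVP in the gas phase, in free energy (low modes after Grimme, 1 M), above the complex of the two partners.

Where does the step end? It ends with a -30.4 kcal/mol reaction energy at ωB97M-V/def2-TZVP//B3LYP-D3(BJ)/def2-SVP in the gas phase, in free energy (low modes after Grimme, 1 M), between the minima at the two ends of the path.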